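What bonds change in `Fc1ccccc1C(c1ccccc1F)[S@@H+:8][SiH2-:2]>>Fc1ccccc1C(c1ccccc1F)[S:8][SiH3:2]`, and what does the computed barrier of this step say about a further step of its class? Si2-H8 has to form and S8-H8 has to break. The step drawn here, read from left to right, is a shift of a hydrogen from sulfur to silicon in the Lewis adduct of a silylene with a single thiol molecule, the second half of the insertion into the S-H bond, computed in the gas phase. The reactant has three partners bonded to S8: H8, Si2 and a carbon that also bears a hydrogen atom and two benzene rings. Each of these six-membered rings carries a fluorine atom on the ring carbon next to the point of attachment. S8 bears a formal positive charge and is drawn with a defined configuration. Si2 bears a formal negative charge, and its partners are S8 and two hydrogen atoms. The two formal charges stand on adjacent atoms, and the molecule as a whole is neutral. Si2 is a direct neighbour of S8 in the reactant, and the new bond links H8 to that neighbour. In the product, Si2 has four partners: S8 and three hydrogen atoms, the former H8 among them. S8 has two partners, Si2 and the carbon that bears the two rings. The product is drawn with no formal charge on any atom and with no configuration mark at S8. Each barrier stands above the reactant at its lowest located minimum; the geometries are those optimised in the gas phase, and a solvent model enters by single-point energies on them; one level serves throughout, B3LYP-D3(BJ)/def2-SVP, and the energies are electronic. For this step the calculation gives a barrier of 16.0 kcal/mol in the gas phase and of 18.7 kcal/mol in a conductor-like polarizable continuum model of acetonitrile, a shift of +2.7 kcal/mol with the change of medium. Across the 141 steps counted in this class, this change of medium moves the barrier by +3.7 kcal/mol in the median; +2.8 kcal/mol to +4.6 kcal/mol covers eight of ten steps; this step, itself counted, lies below that span. Turning to a further step of this class, add 3.7 kcal/mol to the value in the gas phase, and the result estimates that step's barrier in the conductor-like model of acetonitrile; the margin on that is 0.9 kcal/mol, the span's greatest distance from the median; the margin is on the shift alone, not on how true the continuum model is. With this step's own numbers the rule reads 16.0 kcal/mol plus 3.7 kcal/mol, or 19.7 kcal/mol; the calculation in the conductor-like model of acetonitrile gives 18.7 kcal/mol, and that leaves 1.0 kcal/mol, outside the margin; without the 3.7 kcal/mol of the rule the gap is 2.7 kcal/mol.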